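Look at the reactant with me, `C[O:1][C:4](C)(C)[C@H:8](O)[C:3]#N`, and take stock of what sits where. C4 is a quaternary carbon: it carries two methyl groups, the methoxy oxygen O1 and the neighbouring carbon C8. C8 carries a hydrogen, a hydroxyl group and the cyano carbon C3. On the product side you find `C[C:4](C)=[CH:8]O` and `C[O:1][C:3]#N`.

Which bonds must change to get there? O1-C3 forms. C8-C3 breaks, and C4-O1 breaks. The link C4-C8 rises to a double bond. The reacting atoms O1, C4, C8 and C3 make up a ring of four atoms at the transition state.

What would you say about this with nothing but the drawings? A forecaster who saw only the structures reasoned that a four-membered cyclic rearrangement should be costly. It reasoned that an ether oxygen and a nitrile carbon should be poorly matched partners. To the forecaster, the two methyl groups on C4 should help by steadying positive charge there, and the enol and the cyanate-type fragment were thought to help as well. The forecaster expected the barrier to land where these influences balance. Since the tertiary centre should tolerate positive charge, the forecaster expected C4-O1 to stretch before O1-C3 closes. The forecaster pictured a path in two stages, an ionisation-like one and then one of bond making and fragmentation. It reasoned that the transition state would be central, since the new bond to oxygen should be partly made while the old one is loosened.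

Now walk the path. Two conventions come up front. For the energies, barriers are counted from the minimum at the reactant end of the path; unless something else is named they are given in electronic energy, in the gas phase, at B3LYP-D3(BJ)/def2-SVP. For the bookkeeping of the bonds, the charges are IAO charges and the bond orders are of Wiberg's kind, in the IAO basis.

Where do the three bonds around O1 and C3 stand at the reactant end of the stretch? In the calculation, at 3% of the stretch of the path in which the bonds change the electronic energy at B3LYP-D3(BJ)/def2-SVP in the gas phase is 26.0 kcal/mol above the minimum at the reactant end of the path, with O1-C3 at 2.02 Å (bond order 0.13), C8-C3 at 1.47 Å (1.01), C4-O1 at 1.50 Å (0.87). Keep your eye on the oxygen and its two carbon partners, and on the cyano carbon's link to C8.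

Where on this stretch is the top? You find that the transition state comes at 45% of the stretch of the path in which the bonds change. On its position, the blind forecast that the transition state would be central holds: judged by how far the bond changes have come, the transition state is central.

How high is that top? The path's own level gives a barrier in electronic energy above the minimum at the reactant end of the path at B3LYP-D3(BJ)/def2-SVP in the gas phase that comes to 59.5 kcal/mol. A single-point refinement on the same geometry yields a barrier in electronic energy above the minimum at the reactant end of the path at ωB97M-V/def2-TZVP//B3LYP-D3(BJ)/def2-SVP in the gas phase that comes to 66.2 kcal/mol. Regarding the height, the blind forecast of 58.0 kcal/mol for the barrier in electronic energy above the minimum at the reactant end of the path at B3LYP-D3(BJ)/def2-SVP in the gas phase came out 1.5 kcal/mol too low, which counts as a hit.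

Do the bonds move as one, or in turn? Take the two bonds to oxygen to start with: O1-C3 reaches half of its change at 39% of the stretch of the path in which the bonds change, and C4-O1 reaches half of its change at 39% of that stretch. The blind forecast that C4-O1 would change before O1-C3 along the path does not hold: along the path O1-C3 and C4-O1 change together. And the carbon-carbon bond to the cyano group? Here C8-C3 reaches half of its change at 69% of the stretch of the path in which the bonds change. As for its place in the sequence, along the path C8-C3 lags behind C4-O1.

Does that sequence split the path into parts? The blind forecast that the path would run in two stages does not hold: the path has a single stage.

Finally, look at the product end and check each of the three distances once more: at 100% of the stretch of the path in which the bonds change the electronic energy at B3LYP-D3(BJ)/def2-SVP in the gas phase is 32.9 kcal/mol above the minimum at the reactant end of the path, with O1-C3 at 1.29 Å (bond order 1.14), C8-C3 at 2.33 Å (0.09), C4-O1 at 2.53 Å (0.01).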